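`[H]/N=[CH:5]/[NH:1][C:8](=O)[NH2:9]`

On seeing the structures, the forecaster thought of a ring: it pictured H5, C5, N1, C8, N9 and H9 arranged as a cycle of six atoms in which two hydrogens could meet. The reactant is `[H]/N=[CH:5]/[NH:1][C:8](=O)[NH2:9]`. As drawn, H5 is bonded to C5 and H9 to N9, and C8-N1 ties the two parts of the chain to each other. On the product side stand `[H][H]`, `[NH:9]=[C:8]=O` and `N=[C:5]=[NH:1]`. So H9-H5 forms, while C5-H5, N9-H9 and C8-N1 break.

What would have to be known to name a barrier from that alone? The forecaster reasoned that H5 could leave with hydride character, since it thought C5 to be supported by its two nitrogen neighbours. It reasoned that H9 should be protic. The forecaster argued that expelling dihydrogen from a closed-shell neutral molecule should be costly all the same, since two strong bonds to hydrogen would have to stretch before the new bond repaid energy. It expected the matched polarity of the two hydrogens to take something off the usual cost of such eliminations, and on that it fixed its barrier.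

For the geometry, the forecaster expected the motion of the hydrogens to dominate at the transition state. H9 and H5 should then be close, somewhat further apart than in dihydrogen itself. The forecaster thought that C8-N1 should be noticeably stretched from an amide-type length, with its cleavage less advanced than the hydrogen transfer. The forecaster concluded that the transition state would be late, since it expected an endothermic reaction, a new bond between the hydrogens close to complete and strongly stretched bonds to both of them.

Bond orders (Wiberg, IAO basis) and IAO charges are ours, at B3LYP-D3(BJ)/def2-SVP on the geometries of the data set of Grambow, Pattanaik and Green, as is any energy named at that level. The saddle point and the energies at ωB97X-D3/def2-TZVP are that set's own: electronic energies with zero-point energy in the gas phase, each side as the set optimised it, the molecules of a side together as one complex. The set checked that the motion of the imaginary mode fits the bonds that change, and it reports no path followed down from the saddle point.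

How close are the two hydrogens at the saddle point? The optimised structure has H9-H5 measuring 0.86 Å at the transition state, to be set beside H9-H5 measuring 0.75 Å in the products' complex. On that distance, the blind forecast of 0.95 Å for H9-H5 at the transition state came out 0.09 Å too long, which counts as a hit.

What of the two bonds that give these hydrogens up? In the calculation one finds C5-H5 measuring 1.09 Å in the reactant and N9-H9 measuring 1.00 Å. The saddle point shows C5-H5 measuring 1.84 Å at the transition state and N9-H9 measuring 1.54 Å.

The next thing to know is the bond of the skeleton. The computed geometries give C8-N1 measuring 1.39 Å in the reactant and C8-N1 measuring 1.55 Å at the transition state. The forecast of 1.65 Å for C8-N1 came out 0.10 Å too long, which counts as a hit.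

Lengths alone do not say how much bonding is left, and for that the bond orders are needed. Between the hydrogens, H9-H5 stands at 63% of its change in bond order. For the bonds that break: C5-H5 stands at 80% of its change in bond order, N9-H9 stands at 71% of its change in bond order, and C8-N1 stands at 31% of its change in bond order. Within that one picture, at the transition state, C8-N1 is less advanced than C5-H5, and at the transition state, H9-H5 is further along than C8-N1. The two neighbouring bonds of the ring appear as N1-C5 with a bond order of 1.49 at the transition state and N9-C8 with a bond order of 1.49.

Is this structure a true saddle point? It has a single imaginary frequency of 1091i cm-1.

Where does the transition state stand between the two sides? Over the whole set, on average the four forming and breaking bonds stand at 61% of their change in bond order at the transition state. As to its position, the blind forecast that the transition state would be late holds: the saddle point is late.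

Only the energies remain to be asked for. How do the two sides compare? The calculation finds a reaction energy that comes to 37.3 kcal/mol. For the way back there is a reverse barrier of 51.7 kcal/mol above the products' complex. How high is the climb in the forward direction? It comes out as an 89.0 kcal/mol barrier above the reactant. Against this figure, the blind forecast of 82.0 kcal/mol for the barrier came out 7.0 kcal/mol too low.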